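`[CH3:6][CH3:4].C=C(C)[C:8]#[CH:1]`

Four bonds to hydrogen carry this step. C4-H4 breaks and C6-H6 breaks on the ethane side, while C8-H4 forms and C1-H6 forms on the alkyne side. Written out with its labels, the reaction is `[CH3:6][CH3:4].C=C(C)[C:8]#[CH:1]>>[CH2:6]=[CH2:4].C=C(C)[CH:8]=[CH2:1]`.

Ethane, `[CH3:6][CH3:4]`, gives up one hydrogen from each of its two carbons and leaves as ethene, `[CH2:6]=[CH2:4]`; in the drawn structures C4-C6 rises to a double bond. The enyne `[CH:1]#[C:8]C(=C)C` takes up both hydrogens across its triple bond, one at C8 and one at C1, and C8-C1 drops to a double bond, which gives `[CH2:1]=[CH:8]C(=C)C`. The methyl group and the terminal methylene group of this partner stay as they are drawn. At the saddle point the reacting atoms C1, H6, C6, C4, H4 and C8 form a ring of six atoms.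

For a chemist reading a barrier out of a paper, two questions are open. How high is the barrier for handing over two hydrogens in this way? And how does the number differ when another level is applied to the same optimised structures?

The convention comes before any energy: the level is B3LYP-D3(BJ)/def2-SVP in the gas phase and the energies are given in electronic energy, unless something else is named; a barrier is counted from the separated molecules. All structures, the saddle point and the minima on both sides, were optimised at that level, and every other level is a single point on them.

The shifts are told ahead of the barriers. According to the calculation, going from B3LYP-D3(BJ)/def2-SVP to B3LYP/def2-SVP//B3LYP-D3(BJ)/def2-SVP, in electronic energy in the gas phase, raises the barrier, counted from the separated molecules, by 4.7 kcal/mol. For the other level, going from B3LYP-D3(BJ)/def2-SVP to M06-2X/def2-TZVP//B3LYP-D3(BJ)/def2-SVP, in electronic energy in the gas phase, raises the barrier, counted from the separated molecules, by 8.6 kcal/mol.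

Now the barriers themselves, in that order of levels: on the geometries optimised at B3LYP-D3(BJ)/def2-SVP, the saddle point's and those of the minima on both sides, the barrier in electronic energy above the separated molecules in the gas phase comes to 40.8 kcal/mol at B3LYP-D3(BJ)/def2-SVP, 45.5 kcal/mol at B3LYP/def2-SVP and 49.4 kcal/mol at M06-2X/def2-TZVP.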